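`COc1cccc([C-:6]([CH:1]=[CH2:8])[N+:4]#[C:7]C)c1>>COc1cccc([C:6]2=[CH:1][CH2:8][C:7](C)=[N:4]2)c1`

`CO[C-:6]([CH:1]=[CH2:8])[N+:4]#[C:7]C>>CO[C:6]1=[CH:1][CH2:8][C:7](C)=[N:4]1`

As drawn, from left to right, either reaction is a 1,5-electrocyclisation of a C-vinyl nitrile ylide.

The single change between the two structures is the group on C6. The 3-methoxyphenyl member carries a benzene ring bonded to C6 through a ring carbon, with a methoxy group meta to that carbon, and the methoxy member carries a methoxy group bonded to C6 through its oxygen. The rest of the two reactants is identical. Each holds an open chain of five atoms: a terminal methylene C8 doubly bonded to C1, C1 singly bonded to the formally negative C6, C6 singly bonded to the formally positive N4, and N4 triply bonded to C7, which bears a methyl group. In both reactions one new bond forms, C7-C8, joining the two ends of that chain; as drawn, no bond breaks. C6-C1 rises to a double bond, C1-C8 drops to a single bond and N4-C7 drops to a double bond. The changed group sits on C6, the middle atom of the chain, two bonds from each end of the new bond. The products are five-membered rings of C6, C1, C8, C7 and N4, with a methylene at C8, the methyl group on C7 and the varied group on C6.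

The energies at both levels rest on the geometries optimised at B3LYP-D3(BJ)/def2-SVP; every barrier below is an electronic energy in the gas phase; which barrier is the lower is said only for gaps over 1.0 kcal/mol; either member's barrier starts from the reactant at its lowest located minimum. The barriers at B3LYP-D3(BJ)/def2-SVP are 11.7 kcal/mol for the 3-methoxyphenyl member and 10.1 kcal/mol for the methoxy member; the gap is 1.6 kcal/mol, and the lower barrier is the methoxy member's. At ωB97M-V/def2-TZVP, the 3-methoxyphenyl member has a barrier of 9.0 kcal/mol and the methoxy member one of 7.8 kcal/mol: the two lie 1.2 kcal/mol apart, and the methoxy member has the lower barrier. The barriers move by -2.7 kcal/mol for the 3-methoxyphenyl member and by -2.3 kcal/mol for the methoxy member between B3LYP-D3(BJ)/def2-SVP and ωB97M-V/def2-TZVP; the gap between the two, counted as the methoxy member's barrier less the 3-methoxyphenyl member's, changes from -1.6 kcal/mol to -1.2 kcal/mol, by 0.4 kcal/mol. For the 112 pairs counted in this class, which 98 reactions make up, a barrier's move has a median size of 2.3 kcal/mol, a gap's move one of 0.4 kcal/mol, and eight of ten gaps move by no more than 0.8 kcal/mol; of the 57 pairs whose gap is called at B3LYP-D3(BJ)/def2-SVP, the order is kept at ωB97M-V/def2-TZVP by 44, turned round by none and too close to call for 13; this pair is among those counted. With a further pair of the class in view, the gap at ωB97M-V/def2-TZVP is usually found within 0.8 kcal/mol of the gap at B3LYP-D3(BJ)/def2-SVP; a barrier by itself moves by 2.3 kcal/mol in the median, at least twice as far as a gap (0.4 kcal/mol); these numbers are on the change of level alone, not on how true either level is. For this pair the gap's move is 0.4 kcal/mol: within the 0.8 kcal/mol of eight in ten; the order of the two holds, with the methoxy member the lower at B3LYP-D3(BJ)/def2-SVP as at ωB97M-V/def2-TZVP.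

How often such an estimate holds was counted on some computed cases of the class; for further cases it may hold less often.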